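Student: These two small molecules can join into a ring in two orientations, so how do I reason through them?

Tutor: Does the barrier care which end of one molecule meets which end of the other? Start with the structures, and read them atom by atom. One partner is `C[C:8]#[N+:6][CH2-:1]`. Its reacting stretch runs C8, N6, C1, with a methyl group on C8, a formal plus charge on N6, a formal minus charge on C1, and a methylene end at C1. The other partner is `CC(C)/[CH:9]=[CH:4]\C`, with a carbon-carbon double bond between C9 and C4, the isopropyl group on C9 and a methyl group on C4.

Each end of the first molecule has to bond to one end of the second, and there are two ways to pair them. Path 2 is drawn as `C[C:8]#[N+:6][CH2-:1].CC(C)/[CH:9]=[CH:4]\C>>CC(C)[C@@H:9]1[C:8](C)=[N:6][CH2:1][C@@H:4]1C`. On this path C8-C9 forms and C1-C4 forms. Path 1 is drawn as `C[C:8]#[N+:6][CH2-:1].CC(C)/[CH:9]=[CH:4]\C>>CC(C)[C@@H:9]1[CH2:1][N:6]=[C:8](C)[C@@H:4]1C`. On this path C8-C4 forms and C1-C9 forms. On both paths C9-C4 drops to a single bond.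

Now read the two products. Each is a five-membered ring with one nitrogen in it. The formal charges have gone: N6 is a neutral ring nitrogen, double-bonded to C8 and single-bonded to C1, and C1 has become a ring methylene. The products differ in one thing. C9, with its isopropyl group, is bonded to C8 in the product of path 2 and to C1 in the product of path 1.

Three things are open, and by bond order is meant the Wiberg bond order in the IAO basis, by charge the IAO charge, at B3LYP-D3(BJ)/def2-SVP. How evenly do the two new bonds grow on each path? How high does each saddle point lie? And what sets the two saddle points apart?

Take path 2. Of its two new bonds, which has come further? At the transition state of path 2, C1-C4 and C8-C9 are about equally far along. Path 1 pairs the atoms the other way, and there C8-C4 and C1-C9 are about equally far along at the transition state of path 1. And where on the road from the molecules to the ring do these saddle points stand? The transition state is early in both paths.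

Next come the energies, and one convention serves for all of them: unless the sentence names something else, read every energy as electronic energy at ωB97M-V/def2-TZVP on geometries from B3LYP-D3(BJ)/def2-SVP in the gas phase and every barrier as measured from the separated molecules. Both paths start from the same two molecules. Set side by side, the barrier in electronic energy above the separated molecules at ωB97M-V/def2-TZVP//B3LYP-D3(BJ)/def2-SVP in the gas phase on path 1, 9.6 kcal/mol, and that on path 2, 10.0 kcal/mol, are about the same. The gap is worth stating on its own: the barrier in electronic energy above the separated molecules at ωB97M-V/def2-TZVP//B3LYP-D3(BJ)/def2-SVP in the gas phase of path 2 and that of path 1 lie 0.4 kcal/mol apart, which counts as about the same. On the pairing of the atoms, path 1 and path 2 lie too close to name a winner.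

Beyond the saddle points lie the two different rings. For these, the reaction energy in electronic energy between the separate, relaxed molecules of the two sides at ωB97M-V/def2-TZVP//B3LYP-D3(BJ)/def2-SVP in the gas phase on path 1, -77.5 kcal/mol, is lower than that on path 2, -75.6 kcal/mol.

Now back to the saddle points, for what sets them apart. The two paths are about the same in the mean share of their change in bond order that the two forming bonds have made, the charge on C8, the charge on C1 and the synchronicity, all at the transition state. That leaves the two alkene carbons, which trade partners between the paths. C4 carries the methyl group and meets C8 on path 1 and C1 on path 2. C9 carries the isopropyl group and meets C1 on path 1 and C8 on path 2. What charge does each of them carry at the saddle point? The calculation places -0.14 e on C4 at the transition state of path 1 and -0.18 e on C9. Across the fork stand -0.16 e on C4 at the transition state of path 2 and -0.16 e on C9.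

One last look at the two barriers comes from the method behind the geometries: the barrier in electronic energy above the separated molecules at B3LYP-D3(BJ)/def2-SVP in the gas phase on path 1, 6.8 kcal/mol, and that on path 2, 7.1 kcal/mol, are about the same.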